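Let us start with the bonds that change, read straight off the drawing: `C[C:1](C)=[C:4](N)N[CH:2]=[O:6]>>C[C:1]1(C)[O:6][CH:2]2N[C:4]21N`. We have an open chain, an alkene with two methyl groups on one end and an amino group plus a formamide nitrogen on the other. Two bonds form, C4-C2 and C1-O6, and the product holds a three-membered ring and a four-membered ring that share one edge.

Reactant end of the path, transition state, product end: in that order, the labelled atoms' IAO charges, at B3LYP-D3(BJ)/def2-SVP, in e: C4 0.18, 0.08, 0.16; C1 -0.09, 0.28, 0.23; O6 -0.46, -0.62, -0.44; C2 0.30, 0.28, 0.16.

O6 is the formyl oxygen, drawn doubly bonded to the formyl carbon in the chain and bridging two carbons in the product, and of the three places it is at the transition state that O6 is most negative: by 0.16 e against the reactant end of the path, by 0.18 e against the product end. C1 is the alkene carbon that carries the two methyl groups, and on the way to the transition state C1 has become more positive by 0.37 e: the largest such shift among the labelled atoms.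

Bond by bond, the Wiberg order (IAO basis, at B3LYP-D3(BJ)/def2-SVP) at the reactant end of the path, the transition state, the product end: C4-C2 0.00, 0.66, 0.94; C1-O6 0.02, 0.29, 0.89; C4-C1 1.68, 1.08, 0.92; C2-O6 1.77, 1.26, 0.95.

C4-C2 joins the alkene carbon bearing both nitrogens to the formyl carbon and closes the three-membered ring with the formamide nitrogen, while C1-O6 closes the oxygen-containing ring; in the calculation, among the bonds that form or break the one furthest along at the transition state is C4-C2, which forms, at 70% of its change in bond order; the one least far along is C1-O6, which forms, at 30%. Over the bonds that form or break (C4-C2 and C1-O6), and not over those that only change their order, the synchronicity at the transition state comes to 0.60; at 1 all of them would have gone through the same share of their change in bond order.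

Added up over the changing bonds that end at one atom, the Wiberg orders at the reactant end of the path, at the transition state and at the product end come to: O6 (C1-O6 and C2-O6): 1.79, 1.55, 1.84, lowest at the transition state; C1 (C1-O6 and C4-C1): 1.70, 1.37, 1.81, lowest at the transition state. Of every 100 labelled atoms, in the steps computed for this set as this one was, that have two or more changing bonds and are more negative at the transition state than at either end of the path, the sum of these bonds' orders is lowest at the transition state, by 0.10 or more against both ends, in 95, neither lowest nor highest by that much in 5, and highest in 0; O6 is one of the 95 with the lowest sum at the transition state.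

For this closure, with its ring of four reacting atoms C1, C4, C2 and O6 at the transition state, we arrive at a barrier of 87.2 kcal/mol in electronic energy above the minimum at the reactant end of the path at ωB97M-V/def2-TZVP//B3LYP-D3(BJ)/def2-SVP in the gas phase.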